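The formyl member is drawn as `Cl[C:8]#[N+:1][N-:5]c1ccccc1.O=C[CH:2]=[CH2:9]>>O=C[C@@H:2]1[C:8](Cl)=[N:1][N:5](c2ccccc2)[CH2:9]1`, the methyl member as `Cl[C:8]#[N+:1][N-:5]c1ccccc1.C[CH:2]=[CH2:9]>>C[C@H:2]1[C:8](Cl)=[N:1][N:5](c2ccccc2)[CH2:9]1`.

One class holds both reactions shown: taken from left to right as drawn, either one is a 1,3-dipolar cycloaddition of a nitrile imine to an alkene.

The formyl member and the methyl member have one molecule in common on the left-hand side: a chain of C8, N1 and N5, with chlorine on C8, a phenyl ring on N5, a triple bond C8-N1, a positive formal charge on N1 and a negative one on N5. The other molecule on the left-hand side of each is an alkene, with a double bond C2-C9 and C9 as its methylene end. The right-hand side of each holds one molecule, a five-membered ring of C2, C8, N1, N5 and C9. Two bonds are new there, in both members: C8-C2 forms and N5-C9 forms. C2-C9 drops to a single bond, C8-N1 is drawn double, and the formal charges on N1 and N5 are gone. No two atoms bonded on the left-hand side are unbonded on the right-hand side. The one changed group sits on C2: a formyl group in the formyl member, a methyl group in the methyl member. C2 is itself an atom whose bonds change. On the left-hand side the group stands on this alkene carbon, on the right-hand side on the ring carbon between C8 and C9.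

What is compared throughout is the electronic reaction energy in the gas phase; the structures of reactants and products were optimised once, at B3LYP-D3(BJ)/def2-SVP, and both levels use them; for both members the reaction energy is taken between the separate, relaxed molecules of the two sides, right-hand side less left-hand side; two reaction energies within 1.0 kcal/mol of each other are too close to call; otherwise the more negative one is named as the lower. For the reaction energy at B3LYP/def2-SVP the calculation returns -60.1 kcal/mol for the formyl member and -63.9 kcal/mol for the methyl member, so that the methyl member lies 3.8 kcal/mol lower. At B3LYP-D3(BJ)/def2-SVP, -67.5 kcal/mol is computed as the reaction energy of the formyl member, -71.2 kcal/mol as that of the methyl member; the two differ by 3.7 kcal/mol, with the methyl member the lower. On paper, the methyl member's reaction forwards and the formyl member's backwards add up to an exchange, whose energy is the methyl member's reaction energy less the formyl member's. Between B3LYP/def2-SVP and B3LYP-D3(BJ)/def2-SVP the shifts in reaction energy are -7.4 kcal/mol for the formyl member, -7.3 kcal/mol for the methyl member; the difference between the two changes by 0.1 kcal/mol, from -3.8 kcal/mol to -3.7 kcal/mol. For this class the count runs over 178 pairs, which draw on 213 reactions: a reaction energy shifts by 7.6 kcal/mol in the median, a difference by 0.6 kcal/mol (sizes only); eight in ten differences change by 1.2 kcal/mol at most; for the 124 pairs that can be ranked at B3LYP/def2-SVP, the ranking at B3LYP-D3(BJ)/def2-SVP is the same in 110, reversed in 2 and too close to call in 12; this pair was itself counted for the class. Looking ahead to the next pair of this class, take the difference at B3LYP-D3(BJ)/def2-SVP to be its value at B3LYP/def2-SVP: within 1.2 kcal/mol of that value eight times out of ten; the ranking is kept in 110 of 124 ranked pairs; one reaction energy alone shifts by 7.6 kcal/mol in the median, at least double the 0.6 kcal/mol of a difference; the accuracy of either level is not what these counts test. This pair: a change of 0.1 kcal/mol in the difference, within the 1.2 kcal/mol that covers eight pairs in ten; the methyl member stays the lower member, at B3LYP/def2-SVP and at B3LYP-D3(BJ)/def2-SVP.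

How often such an estimate holds was counted on some computed cases of the class; for further cases it may hold less often.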